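`[O:9]=[CH2:8].NO[CH:4](N)[OH:7]`

The forecaster thought at once of a transfer hydrogenation in which C4 would hand H4 to C8 as a hydride-like fragment and H7 would move from O7 to O9. The forecaster pictured both hydrogens migrating through one cyclic arrangement of O7, C4, H4, C8, O9 and H7. It reasoned that the amino group on C4 would push electron density onto that carbon and loosen the H4-C4 bond toward hydride donation. It expected the carbonyl carbon C8 to accept that hydride readily. The forecaster concluded that the barrier should be noticeably lower than for ordinary hydride transfers from alcohols to ketones. The forecaster judged the step strongly downhill and so expected the transition state to come early. It reasoned that the hydride motion would be the controlling part and that the proton would trail it. It expected H7 to stay closer to O7 than to O9 at the saddle point, with the H7-O7 bond moderately stretched and the O9-H7 contact still long.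

Let us now write down what we have on the board. Partner A is `NO[CH:4](N)[OH:7]`, which bears H4, H7, C4 and O7, and partner B is `[CH2:8]=[O:9]`, which bears C8 and O9. C4 carries four substituents: H4, the hydroxyl oxygen O7, an amino group and an aminoxy group. Two bonds form, C8-H4 and O9-H7, and two break, H4-C4 and H7-O7. C4-O7 gains double-bond character and C8-O9 drops to a single bond. The products are `NOC(N)=O` and `CO`, and the ring at the transition state has six atoms.

We take the travelling proton to begin with. On arrival at O9 it sits at an O9-H7 distance of 0.98 Å at the product end of the path. The optimised saddle point has an O9-H7 distance of 1.33 Å at the transition state; the forecast of 1.32 Å for O9-H7 was 0.01 Å too short, which counts as a hit. Now the bond that H7 is leaving, which opens with an H7-O7 distance of 0.98 Å at the reactant end of the path. At the saddle point we read an H7-O7 distance of 1.09 Å at the transition state. The forecast of 1.12 Å for H7-O7 was 0.03 Å too long, which counts as a hit. Across the ring, H4 sits between its two carbons with an H4-C4 distance of 1.33 Å and a C8-H4 distance of 1.39 Å.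

How far has each bond come? The bond orders are of Wiberg's kind, in the IAO basis and the charges are IAO charges. H4-C4 stands at 46% of its change in bond order at the transition state, and C8-H4 stands at 45% of its change in bond order. O9-H7 stands at 32% of its change in bond order, and H7-O7 stands at 31% of its change in bond order. H4-C4 and C8-H4 are about equally far along at the transition state, and O9-H7 and H7-O7 are about equally far along at the transition state. Along the path the bonds change in one stage, with a synchronicity of 0.88 at the transition state. On average the four forming and breaking bonds stand at 39% of their change in bond order at the transition state. The blind forecast that the transition state would be early holds: the transition state is early.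

Let us look at what passes between the two molecules. Partner A has given up 0.24 e of charge at the transition state, and partner B has taken up 0.24 e of charge at the transition state.

Now the energies. What follows is electronic energy at B3LYP-D3(BJ)/def2-SVP in the gas phase wherever nothing else is named, with each barrier counted from the complex of the two partners. On the orbital side of the board, the gap from the HOMO of partner B to the LUMO of partner A, 8.7 eV, is larger than the gap from the HOMO of partner A to the LUMO of partner B, 5.5 eV. We ask what each molecule pays to reach its shape at the saddle point: the electronic distortion energy of partner B at B3LYP-D3(BJ)/def2-SVP in the gas phase, 10.4 kcal/mol, is smaller than that of partner A, 34.4 kcal/mol. Against that bill we set an electronic interaction energy of -30.8 kcal/mol between the two distorted partners at the transition state at B3LYP-D3(BJ)/def2-SVP in the gas phase. Across the whole step we write down a reaction energy of -32.3 kcal/mol in electronic energy between the minima at the two ends of the path at B3LYP-D3(BJ)/def2-SVP in the gas phase. That leaves the height of the step itself, and for it the calculation has a barrier of 23.3 kcal/mol in electronic energy above the complex of the two partners at B3LYP-D3(BJ)/def2-SVP in the gas phase. The blind forecast of 22.0 kcal/mol for the barrier in electronic energy above the complex of the two partners at B3LYP-D3(BJ)/def2-SVP in the gas phase was 1.3 kcal/mol too low, which counts as a hit.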